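`CC(C)(C)/[CH:3]=[CH:6]\[CH2:4][N:1]=[N+:7]=[N-:2]>>CC(C)(C)[C@H:3]([CH:6]=[CH2:4])[N:2]=[N+:7]=[N-:1]`

`N#Cc1ccc(/[CH:3]=[CH:6]\[CH2:4][N:1]=[N+:7]=[N-:2])cc1>>N#Cc1ccc([C@H:3]([CH:6]=[CH2:4])[N:2]=[N+:7]=[N-:1])cc1`

The pair shown is made of two reactions of a single class: from left to right as drawn, a [3,3]-sigmatropic shift of an allylic azide (Winstein rearrangement) each time.

The single change between the two structures is the group on C3: a tert-butyl group in the tert-butyl member, a 4-cyanophenyl group in the 4-cyanophenyl member. On the left-hand side of each reaction stands an open chain: C3 is joined by a double bond to C6, C6 is joined to the methylene carbon C4, and C4 carries the azide through N1, with N7 as the central nitrogen and N2 as the terminal one. On the right-hand side, C3 carries the azide through N2, N1 is the terminal nitrogen, and C6 and C4 make up a vinyl group on C3, with C4 as its methylene end. In both reactions the N2-C3 bond forms and the N1-C4 bond breaks; C6-C3 drops to a single bond and C4-C6 rises to a double bond. The changed group stands on C3 on both sides, directly on an atom whose bonds change. In the 4-cyanophenyl member a ring carbon is joined to C3, and the cyano group stands on the ring carbon opposite, away from the atoms whose bonds change.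

What is compared throughout is the electronic reaction energy at B3LYP-D3(BJ)/def2-SVP; which member has the lower, that is the more negative, reaction energy is said only for differences above 1.0 kcal/mol; right-hand side less left-hand side, taken between the reactant and the product, each at its lowest located minimum: that is either member's reaction energy; structures are not part of the comparison: reactants and products are the gas-phase ones in both media.

The tert-butyl member has a reaction energy of -3.2 kcal/mol in the gas phase, the 4-cyanophenyl member one of 2.7 kcal/mol: the tert-butyl member is lower in reaction energy by 5.9 kcal/mol.

For the reaction energy in a conductor-like polarizable continuum model of toluene the calculation returns -3.0 kcal/mol for the tert-butyl member and 2.9 kcal/mol for the 4-cyanophenyl member; the two differ by 5.9 kcal/mol, with the tert-butyl member the lower.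

The difference, the 4-cyanophenyl member's reaction energy less the tert-butyl member's, is itself a reaction energy: that of a formal exchange, the 4-cyanophenyl member's reaction run forwards and the tert-butyl member's run backwards.

The tert-butyl member's reaction energy shifts by +0.2 kcal/mol between the gas phase and the conductor-like model of toluene; the 4-cyanophenyl member's shifts by +0.2 kcal/mol: the difference stays at +5.9 kcal/mol, the same to the tenth.

For 71 pairs from 50 reactions of the class, signs aside, the median is 0.4 kcal/mol for a reaction energy's shift and 0.4 kcal/mol for a difference's change, and 0.8 kcal/mol bounds the change in eight pairs out of ten; a lower member is named in the gas phase in 51 pairs; in the conductor-like model of toluene that member stays lower in 49, gives way in none, and the call is too close in 2; this pair was itself counted.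

In the case of one more pair from this class, the difference in the gas phase serves as the estimate in the conductor-like model of toluene, to within 0.8 kcal/mol eight times out of ten; the ranking is kept in 49 of 51 ranked pairs; here the difference is no steadier than a single reaction energy, whose median shift is 0.4 kcal/mol against 0.4 kcal/mol; the counts compare one setting with the other and give no verdict on the continuum model.

The rule holds exactly here: the difference is the same to the tenth at both settings; in the gas phase as in the conductor-like model of toluene, the lower reaction energy belongs to the tert-butyl member.

How often such an estimate holds was counted on some computed cases of the class; for further cases it may hold less often.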